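Start with what the drawing puts on the reacting atoms: `O=S(=O)(c1ccccc1)[CH:9]=[N+:5]=[N-:2].C/[CH:4]=[CH:6]\C=O>>C[C@H:4]1[C@H:9](S(=O)(=O)c2ccccc2)[N:5]=[N:2][C@H:6]1C=O`. The step drawn here, read from left to right, is a 1,3-dipolar cycloaddition of a diazo compound to an alkene.

The diazo partner, `[N-:2]=[N+:5]=[CH:9]S(=O)(=O)c1ccccc1`, carries a phenylsulfonyl group on C9. The sulfur stands directly on that carbon and holds two oxygens and a phenyl ring, and C9 keeps one hydrogen. Along the diazo chain from C9 comes N5, with the formal plus charge, and then N2 at the end, with the formal minus charge. N2 bears no substituent.

The alkene, `C/[CH:4]=[CH:6]\C=O`, is a small aldehyde. C4 bears a methyl group and one hydrogen. C6 bears the formyl group and one hydrogen, so the aldehyde carbon stands directly on a reacting atom. The methyl and formyl groups are drawn cis across the C4-C6 double bond.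

Put the two partners side by side and the connections can be read off. Two bonds form. C9-C4 forms between the carbon with the sulfonyl group and the carbon with the methyl group. N2-C6 forms between the end nitrogen and the carbon with the formyl group. C9-N5 drops to a single bond, and C4-C6 drops to a single bond. The sulfonyl, methyl and formyl groups all come through the step drawn unchanged, and the aldehyde keeps its carbon-oxygen double bond.

The product, `C[C@@H:4]1[C@H:6](C=O)[N:2]=[N:5][C@H:9]1S(=O)(=O)c1ccccc1`, is a ring of five atoms, running C4, C9, N5, N2, C6 and back to C4. The two nitrogens stay joined and are drawn with a double bond between them. Each of the three ring carbons holds one hydrogen and one group: methyl on C4, phenylsulfonyl on C9, formyl on C6. All three are drawn as stereocentres.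

At the saddle point the reacting atoms form a ring of five atoms, and the aldehyde's carbonyl group lies s-cis to the reacting C4-C6 double bond.

Counted from the complex of the two partners, the energies are electronic, at B3LYP-D3(BJ)/def2-SVP in the gas phase; how far a bond has come is measured by the share made of its change in Wiberg bond order from end to end of the path. This step's barrier is 15.9 kcal/mol and its reaction energy -22.8 kcal/mol. The saddle point has C9-C4 at 2.14 Å (bond order 0.41) and N2-C6 at 2.39 Å (bond order 0.24). There the two forming bonds have come 33% of their way on the mean; in its class, 657 steps computed alike, the median is 34% and eight of ten lie between 27% and 39%: this step lies inside that span. Cut in two at their median reaction energy, -23.3 kcal/mol, these steps part so: the more downhill half has its saddle points at a median of 32%, the other half at 37%: in this class the bonds have come less far at the saddle points of the more downhill steps; this step is of the less downhill half. Three classes computed alike, in the order of their median reaction energies, each with that median and with the median of how far the bonds have come at its saddle points: 45 steps of the kind an addition of a singlet carbene to an alkyne (a cyclopropene forms): -66.8 kcal/mol, 26%; this step's own class, 657 steps: -23.3 kcal/mol, 34%; 49 steps of the kind a loss of carbon monoxide from a pyrrole-2,3-dione to an imidoylketene: +39.7 kcal/mol, 75%. On a next step of this step's class allow for 7 points to either side of the class's median: eight of ten or more of its steps lie within that; less far the more downhill that next step is. With the geometries unchanged, a better level, ωB97M-V/def2-TZVP, gives this step a reaction energy of -30.0 kcal/mol. At ωB97M-V/def2-TZVP the median reaction energy for this step's class would be about -31 kcal/mol in place of -23.3 kcal/mol. At ωB97M-V/def2-TZVP the median reaction energy for the loss of carbon monoxide from a pyrrole-2,3-dione to an imidoylketene would be about +31 kcal/mol in place of +39.7 kcal/mol.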